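Which bonds change in the step `C=[C:5]1[N:3]([C:1](=O)O)[CH:8]1C>>C=[C:5]=[N:3][CH:8](C)[C:1](=O)O`, and what does the calculation give for its barrier? A carbon-carbon bond forms, a carbon-carbon bond breaks, a carbon-nitrogen bond breaks and a carbon-nitrogen single bond becomes a double bond: this step and the other members of its class, steps that start from one molecule, taken from two public data sets and computed anew, share this pattern of bonds. In the steps of one class the same bonds change and the same ones share an atom; the members have at most 10 non-hydrogen atoms. C8-C1 has to form, C8-C5 and N3-C1 have to break, and N3-C5 rises to a double bond. The reactant is built on a three-membered ring of N3, C5 and C8. C5 bears a methylene group outside the ring through a carbon-carbon double bond. C8 bears a methyl group and one hydrogen. N3 bears the carboxyl group, whose carbon is C1, and C1 also holds a carbonyl oxygen and a hydroxyl group. C1 and C8 are both bonded to N3 and have no bond to each other. The reacting atoms are C1, C8, C5 and N3, and at the saddle point they form a ring of four atoms. In the product the three-membered ring is open: C5 stands between two double bonds, one to the methylene carbon and one to N3, N3 has C8 as its other neighbour, and C8 bears the carboxyl group along with its methyl group and hydrogen. B3LYP-D3(BJ)/def2-SVP, gas phase, for energies, geometries and harmonic frequencies alike; in this class one molecule passes through the saddle point, and both barriers count from the minimum at the reactant end of the path. Zero-point energy is what a molecule's vibrations keep at absolute zero; a barrier takes in its change from starting point to saddle point. This step's barrier is 72.0 kcal/mol in electronic energy and 69.3 kcal/mol with zero-point energy: a correction of -2.7 kcal/mol. Among 151 steps of this class the correction runs from -4.2 kcal/mol to -2.4 kcal/mol in four cases of five, with -3.2 kcal/mol as its median; the step told here lies inside that range. For a further step of the class: its electronic barrier less 3.2 kcal/mol, margin 1.0 kcal/mol: enough in at least four of five counted steps. On this step the rule predicts 68.8 kcal/mol, the calculation finds 69.3 kcal/mol, 0.5 kcal/mol away, inside the margin.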